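Which bonds have to be made and broken, by their atom labels, in `FC(F)(F)Oc1ccc([C:9]([O:1][CH2:2][CH:6]=[CH2:3])=[S:7])cc1>>FC(F)(F)Oc1ccc([C:9](=[O:1])[S:7][CH2:3][CH:6]=[CH2:2])cc1`?

As drawn, from left to right, this step is a [3,3] rearrangement of an O-allylic thiono compound to the S-allylic thiolo compound, drawn as one step.

The bond to make is S7-C3, between the sulfur and the terminal alkene carbon of the allyl chain. The bond to break is O1-C2, between the oxygen and the methylene carbon at the other end of that chain.

What holds these atoms in the reactant? In `[CH2:3]=[CH:6][CH2:2][O:1][C:9](=[S:7])c1ccc(OC(F)(F)F)cc1`, C9 carries a double bond to S7 and a single bond to O1. O1 carries the allyl chain: C2, then C6, then C3, with a double bond between C6 and C3.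

What becomes of the remaining bonds on the way to `[CH2:2]=[CH:6][CH2:3][S:7][C:9](=[O:1])c1ccc(OC(F)(F)F)cc1`? In the chain, C6-C3 drops to a single bond and C2-C6 rises to a double bond. At the other side, S7-C9 drops to a single bond and C9-O1 rises to a double bond.

What sits at the reacting atoms? C2 and C3 each carry two hydrogens and C6 carries one, and the chain bears hydrogens alone. C9 carries a benzene ring, and the ring position para to C9 carries the trifluoromethoxy group, joined through its oxygen.

What shape do the reacting atoms take at the saddle point? There S7, C3, C6, C2, O1 and C9 lie in a ring of six atoms, a boat.

Every structure stays as optimised in the gas phase; a solvent model changes the energy alone; barriers are told in electronic energy, at B3LYP-D3(BJ)/def2-SVP; every barrier is taken from the reactant at its lowest located minimum.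

For this step a barrier of 27.7 kcal/mol in the gas phase stands beside one of 27.1 kcal/mol in a conductor-like polarizable continuum model of toluene, and the shift is -0.6 kcal/mol.

Among the steps counted for the class, 367 in all, the barrier shifts by a median of -0.9 kcal/mol, in eight of ten steps by -1.3 kcal/mol to -0.3 kcal/mol; this step, itself counted, lies within that span.

Should a further step of the class come up, to get the barrier in the conductor-like model of toluene, take 0.9 kcal/mol off the one in the gas phase, the margin being 0.6 kcal/mol, the span's greatest distance from the median; what the margin covers is the shift's spread among the counted steps, not a model's error; the margin of this class is larger than half of its median shift (0.6 kcal/mol against 0.9 kcal/mol): in eight of ten counted steps the barrier shifts the same way, by -1.3 kcal/mol at one end and -0.3 kcal/mol at the other.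

Carried out on this step, the rule gives 27.7 kcal/mol less 0.9 kcal/mol, that is 26.8 kcal/mol; in the conductor-like model of toluene the calculation finds 27.1 kcal/mol, a distance of 0.3 kcal/mol, inside the margin; had nothing been taken off, 0.6 kcal/mol would lie between the two.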